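`C[C:3](=[CH2:2])[C@@H:9](C)[C:6](N)=O`

Note to self on this carbon shift. C9 carries a methyl group, one hydrogen and the amide carbon C6, and it is joined to C3. C3 carries a second methyl group and a double bond to the methylene end C2. C6 carries the amide nitrogen and the carbonyl oxygen. The step as drawn: `C[C:3](=[CH2:2])[C@@H:9](C)[C:6](N)=O>>C/[C:3]([CH2:2][C:6](N)=O)=[CH:9]/C`. On the right, C2 is a methylene between C3 and C6, and C9 is an alkene carbon with one hydrogen and its methyl group. So C9-C6 breaks and C6-C2 forms, while C3-C2 drops to a single bond and C9-C3 rises to a double bond. The reacting atoms C2, C3, C9 and C6 make a ring of four atoms at the transition state.

From the structures the forecaster reasoned that a thermal migration of a saturated carbon across an allyl unit would be a poor concerted process, mistakenly treating the migrating C6 as saturated when it is the amide's carbonyl carbon. The forecaster reasoned that a great deal of bond breaking would have to occur before the new bond gained much strength, and that this would fix the height of the barrier. It expected C9-C6 to stretch first, since C6 would have to be nearly free before it could reach C2. The transition state should lie near the middle, with C6 bridging C9 and C2 loosely. The forecaster concluded that the loosening and the reattachment would overlap around one saddle, so it expected the path to run in a single stage.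

Now the path. Unless something else is named, an energy here is an electronic energy at B3LYP-D3(BJ)/def2-SVP in the gas phase, and a barrier is counted from the minimum at the reactant end of the path. The bond orders are of Wiberg's kind, in the IAO basis. The atom to watch is C6, with its bonds to C2 and C9: 5% into the stretch of the path in which the bonds change, the electronic energy at B3LYP-D3(BJ)/def2-SVP in the gas phase stands at 33.9 kcal/mol above the minimum at the reactant end of the path; C6-C2 is 2.43 Å long (bond order 0.07), C9-C6 is 1.64 Å long (0.88).

Where does the transition state lie? The transition state lies at 52% of the stretch of the path in which the bonds change. For the position on the path, the blind forecast that the transition state would be central holds: the two forming and breaking bonds have made 51% of their change in bond order at the transition state, on average: by that measure (under 40% early, over 60% late) it is central; where it lies on the way, in per cent of the stretch, is another measure.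

How high is the saddle? One answer is a barrier of 80.1 kcal/mol in electronic energy above the minimum at the reactant end of the path at ωB97M-V/def2-TZVP//B3LYP-D3(BJ)/def2-SVP in the gas phase. The path's own figure is a barrier of 77.9 kcal/mol in electronic energy above the minimum at the reactant end of the path at B3LYP-D3(BJ)/def2-SVP in the gas phase. The blind forecast of 52.0 kcal/mol for the barrier in electronic energy above the minimum at the reactant end of the path at B3LYP-D3(BJ)/def2-SVP in the gas phase was 25.9 kcal/mol too low.

Do C9-C6 and C6-C2 change together or one after the other? C9-C6 reaches half of its change at 48% of the stretch of the path in which the bonds change, and C6-C2 reaches half of its change at 55% of that stretch. As for the sequence, the blind forecast that C9-C6 would change before C6-C2 along the path has the numbers leaning in its favour: they put C9-C6 ahead, though not by enough on every measure for a firm call. The forecast that the path would run in one stage holds: the path runs in one stage.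

Back to C6 and its two bonds, now at the far side of the saddle: 99% into the stretch of the path in which the bonds change, the electronic energy at B3LYP-D3(BJ)/def2-SVP in the gas phase stands at 36.2 kcal/mol above the minimum at the reactant end of the path; C6-C2 is 1.60 Å long (bond order 0.91), C9-C6 is 2.45 Å long (0.08). The point at 99% of that stretch is not the path's end: its energy stands 37.8 kcal/mol above the minimum at the product end of the path. The step has a -1.6 kcal/mol reaction energy in electronic energy between the minima at the two ends of the path at B3LYP-D3(BJ)/def2-SVP in the gas phase.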